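At the reactant end of the path stand two molecules, each with one methyl group: the diazo compound `C[CH:6]=[N+:7]=[N-:4]` and the thiocarbonyl compound `C[CH:1]=[S:5]`. On the diazo side, C6 carries the methyl group and a hydrogen and is double-bonded to N7, which bears the positive formal charge, while N4, the end of the chain, bears the negative one. On the thiocarbonyl side, C1 carries the methyl group and a hydrogen and is double-bonded to S5. Drawn out, the step is `C[CH:6]=[N+:7]=[N-:4].C[CH:1]=[S:5]>>C[C@H:6]1[N:7]=[N:4][C@@H:1](C)[S:5]1`. As drawn, from left to right, this step is a 1,3-dipolar cycloaddition of a diazo compound to a thiocarbonyl group.

As a synthetic chemist I read the drawing for what has to be made and lost. Two bonds form, C6-S5 and N4-C1. C6-N7 drops to a single bond, and S5-C1 drops to a single bond. The drawn product, `C[C@H:6]1[N:7]=[N:4][C@@H:1](C)[S:5]1`, holds a ring of five atoms, with C6 and C1 each joined to S5 and to one nitrogen, and it carries no formal charges.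

Now the path itself. Barriers are counted from the complex of the two partners; unless something else is named they are given in electronic energy, in the gas phase, at B3LYP-D3(BJ)/def2-SVP. For the bonds, by bond order is meant the Wiberg bond order in the IAO basis, by charge the IAO charge.

The pairs to watch are C6 with S5 and N4 with C1. At 1% of the stretch of the path in which the bonds change the electronic energy at B3LYP-D3(BJ)/def2-SVP in the gas phase is 1.2 kcal/mol above the complex of the two partners, with C6-S5 at 2.84 Å (bond order 0.09), N4-C1 at 2.64 Å (0.10).

Where on this stretch does the top of the climb lie? The transition state lies at 36% of the stretch of the path in which the bonds change. How high is that top? The climb comes out as a barrier in electronic energy above the complex of the two partners at B3LYP-D3(BJ)/def2-SVP in the gas phase that comes to 4.1 kcal/mol. Beside it stands a barrier in electronic energy above the complex of the two partners at ωB97M-V/def2-TZVP//B3LYP-D3(BJ)/def2-SVP in the gas phase that comes to 4.9 kcal/mol.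

How much of the bond change has been made at that point? The two forming bonds have made 27% of their change in bond order at the transition state, on average: by that measure (under 40% early, over 60% late) it is early; where it lies on the way, in per cent of the stretch, is another measure. Which of the two new bonds, C6-S5 or N4-C1, has come further at that saddle point? At the transition state, C6-S5 and N4-C1 are about equally far along. And over the whole stretch, do C6-S5 and N4-C1 change together or one after the other? Along the path C6-S5 and N4-C1 change together. In figures, C6-S5 reaches half of its change at 53% of the stretch of the path in which the bonds change, and N4-C1 reaches half of its change at 56% of that stretch.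

Now back to the pairs C6 with S5 and N4 with C1. At 96% of the stretch of the path in which the bonds change the electronic energy at B3LYP-D3(BJ)/def2-SVP in the gas phase is 23.4 kcal/mol below the complex of the two partners, with C6-S5 at 2.00 Å (bond order 0.88), N4-C1 at 1.56 Å (0.93). At 96% of that stretch the path is not yet at its end: the energy there lies 4.9 kcal/mol above the minimum at the product end of the path. For the whole step the calculation gives a reaction energy in electronic energy between the minima at the two ends of the path at B3LYP-D3(BJ)/def2-SVP in the gas phase that comes to -28.3 kcal/mol. For steps of this kind the more reliable ωB97M-V/def2-TZVP puts the reaction energy about 8 kcal/mol lower than B3LYP-D3(BJ)/def2-SVP does, which would make it about -36 kcal/mol for this step.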